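At the reactant end of the path every atom still has the bonds that the left side of the drawing gives it: `N#CC[N:5]=[N+:8]=[N-:9].C[C:4](C)=[CH:7]C1OCCO1>>C[C:4]1(C)[N:9]=[N:8][N:5](CC#N)[C@@H:7]1C1OCCO1`. As drawn, from left to right, this step is a 1,3-dipolar cycloaddition of an azide to an alkene.

In the azide, three nitrogen atoms form a chain, N5, N8 and N9. N5 is the end that carries a methylene group bonded to the cyano group; N8 bears the formal positive charge and N9 the formal negative charge. In the alkene, C4 and C7 share the double bond. C4 bears two methyl groups, and C7 bears one hydrogen atom and the acetal carbon. That acetal carbon belongs to a five-membered ring with two oxygen atoms, which appears unchanged on the right side of the drawing.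

Two bonds form, N5-C7 and N9-C4. They join the two molecules into a new five-membered ring of N5, N8, N9, C4 and C7. In that ring C7-C4 drops to a single bond and N5-N8 drops to a single bond. The two methyl groups stay on C4, and the methylene group with its cyano group stays on N5.

What the drawing leaves open is the energy along the way and the position of the transition state. The setting, unless another is named: electronic energy, B3LYP-D3(BJ)/def2-SVP, the gas phase, with a barrier measured from the complex of the two partners. By bond order is meant the Wiberg bond order in the IAO basis, by charge the IAO charge.

The atom pairs to watch are N5 with C7 and N9 with C4. 5% into the stretch of the path in which the bonds change, the electronic energy at B3LYP-D3(BJ)/def2-SVP in the gas phase stands at 13.0 kcal/mol above the complex of the two partners; N5-C7 is 2.49 Å long (bond order 0.06), N9-C4 is 2.57 Å long (0.06).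

Where on the path does the transition state lie? The transition state comes at 38% of the stretch of the path in which the bonds change. How high does it stand? The calculation gives a barrier of 19.5 kcal/mol at B3LYP-D3(BJ)/def2-SVP in the gas phase, in electronic energy, above the complex of the two partners. Beside it stands a barrier of 23.2 kcal/mol at ωB97M-V/def2-TZVP//B3LYP-D3(BJ)/def2-SVP in the gas phase, in electronic energy, above the complex of the two partners.

How far have the two forming bonds come at the transition state? The two forming bonds have made 31% of their change in bond order at the transition state, on average: by that measure (under 40% early, over 60% late) it is early; where it lies on the way, in per cent of the stretch, is another measure. Along the path the bonds change in one stage.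

The pairs N5 with C7 and N9 with C4 come up again beyond the transition state. 48% into the stretch of the path in which the bonds change, the electronic energy at B3LYP-D3(BJ)/def2-SVP in the gas phase stands at 18.5 kcal/mol above the complex of the two partners; N5-C7 is 2.09 Å long (bond order 0.41), N9-C4 is 2.10 Å long (0.43). At 48% of that stretch the path is not yet at its end: the energy there lies 45.2 kcal/mol above the minimum at the product end of the path. The calculation assigns the step a reaction energy of -26.7 kcal/mol at B3LYP-D3(BJ)/def2-SVP in the gas phase, in electronic energy, between the minima at the two ends of the path.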